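`Cl[C:2]#[N+:4][O-:8].CC(C)(C)[C:1](C1CC1)=[S:3]`

The one thing that differs between these two reactions is a single group on C1: the cyclopropyl ring of `CC(C)(C)[C:1](=[S:3])C1CC1` is replaced by the methoxymethyl chain of `COC[C:1](=[S:3])C(C)(C)C`. The tert-butyl group on C1 stays, and so does the partner, `[O-][N+]#CCl`. For the cyclopropyl member the reaction as drawn is `Cl[C:2]#[N+:4][O-:8].CC(C)(C)[C:1](C1CC1)=[S:3]>>CC(C)(C)[C@@:1]1(C2CC2)[O:8][N:4]=[C:2](Cl)[S:3]1`.

Reading the drawing from left to right, S3 of the thione attaches to C2, O8 attaches to C1, and a five-membered ring closes through C1, S3, C2, N4 and O8. S3-C1 drops to a single bond, and C2-N4 drops from a triple to a double bond. The group that was changed stands directly on C1, an atom that gains a bond. C2, the other carbon gaining a bond, sits on the other side of S3.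

A synthetic chemist has three plain questions here. What does the change do to the barrier? How far has each new bond come at the transition state, in each member? And where does each reaction end up?

Start with the energies. Throughout, the setting, unless another is named: electronic energy, ωB97M-V/def2-TZVP//B3LYP-D3(BJ)/def2-SVP, the gas phase, with a barrier measured from the separated molecules. In the calculation, from the methoxymethyl member to the cyclopropyl member the barrier in electronic energy above the separated molecules at ωB97M-V/def2-TZVP//B3LYP-D3(BJ)/def2-SVP in the gas phase goes up by 2.9 kcal/mol, from -0.5 kcal/mol to 2.4 kcal/mol.

Now to the transition states, one member beside the other. For the atoms and bonds below, by bond order is meant the Wiberg bond order in the IAO basis, by charge the IAO charge, at B3LYP-D3(BJ)/def2-SVP. Where on the path do the two saddle points sit? Here the transition state is early in both members.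

The bond to look at is O8-C1, the new bond on the carbon that carries the changed group, then C2-S3, on the other side of S3. How do the two members compare on these bonds and on the atoms around them? Here the two members are about the same in the share of its change in bond order that C2-S3 has made, the share of its change in bond order that O8-C1 has made, the charge on C2, the charge on O8 and the charge on S3, all at the transition state. And how do the two new bonds stand against each other in the methoxymethyl chain's case? The optimised structures answer that for this member: at the transition state of the methoxymethyl member, C2-S3 and O8-C1 are about equally far along.

That leaves C1 itself, the atom carrying the change. The calculation finds C1 with a charge of -0.01 e at the transition state of the cyclopropyl member, beside C1 with a charge of -0.03 e at the transition state of the methoxymethyl member.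

Where does each step end? Both close the same ring, giving `CC(C)(C)[C@@]1(C2CC2)ON=C(Cl)S1` from the cyclopropyl thione and `COC[C@]1(C(C)(C)C)ON=C(Cl)S1` from the methoxymethyl thione. For these products, the reaction energy in electronic energy between the separate, relaxed molecules of the two sides at ωB97M-V/def2-TZVP//B3LYP-D3(BJ)/def2-SVP in the gas phase for the methoxymethyl member, -58.8 kcal/mol, is lower than that for the cyclopropyl member, -54.9 kcal/mol.

Set beside that opening pair of barriers, the barrier in electronic energy above the separated molecules at B3LYP-D3(BJ)/def2-SVP in the gas phase for the cyclopropyl member, -2.5 kcal/mol, is higher than that for the methoxymethyl member, -5.0 kcal/mol.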